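In `C/[C:9](C1OCCO1)=[S+:4]\[O-:7]` carbon C9 carries a methyl group and a dioxolane ring joined through its acetal carbon, and C9 is double-bonded to the positively charged S4, which holds the negatively charged O7. In `C[C:8]#[CH:1]` a methyl group sits on C8, while C1 is the terminal carbon and bears hydrogen. The step as drawn is `C/[C:9](C1OCCO1)=[S+:4]\[O-:7].C[C:8]#[CH:1]>>C[C@:9]1(C2OCCO2)[S:4][O:7][CH:1]=[C:8]1C`. As drawn, from left to right, this step is a 1,3-dipolar cycloaddition of a sulfine (a thiocarbonyl oxide) to an alkyne. The bonds C9-C8 and O7-C1 form, C9-S4 drops to a single bond, and the triple bond C8-C1 becomes a double bond in a product ring of five atoms: C9, S4, O7, C1 and C8.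

From these structures one would expect the bond between C9 and C8 to be costly, since both carbons carry substituents and the five-centre transition state would be tight. The forecaster reasoned that the alkyne was unactivated, and it judged that the sulfine would get no strong electronic match to lower the barrier. The forecaster reasoned that two sigma bonds replacing two pi bonds should make the step strongly favourable. It argued that the weak sulfur-oxygen single bond and the lost charge delocalization of the dipole should temper that gain. It expected the new ring and the quaternary C9 to temper it further. It thought that the high-energy triple bond would push the balance clearly toward the product.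

For the energies of this step, barriers are counted from the separated molecules; unless something else is named they are given in electronic energy, in the gas phase, at ωB97M-V/def2-TZVP//B3LYP-D3(BJ)/def2-SVP. The calculation gives the saddle point a barrier in electronic energy above the separated molecules at ωB97M-V/def2-TZVP//B3LYP-D3(BJ)/def2-SVP in the gas phase that comes to 27.3 kcal/mol. The blind forecast of 23.0 kcal/mol for the barrier in electronic energy above the separated molecules at ωB97M-V/def2-TZVP//B3LYP-D3(BJ)/def2-SVP in the gas phase came out 4.3 kcal/mol too low.

Zero-point energy enters next, with a barrier in electronic energy with zero-point energy above the separated molecules at ωB97M-V/def2-TZVP//B3LYP-D3(BJ)/def2-SVP in the gas phase that comes to 28.7 kcal/mol. Enthalpy brings a barrier in enthalpy above the separated molecules at ωB97M-V/def2-TZVP//B3LYP-D3(BJ)/def2-SVP in the gas phase that comes to 27.9 kcal/mol. The harmonic free energy comes with a barrier in free energy (harmonic, 1 atm) above the separated molecules at ωB97M-V/def2-TZVP//B3LYP-D3(BJ)/def2-SVP in the gas phase that comes to 40.9 kcal/mol. The treatment of low modes after Grimme gives each vibration an entropy between that of a harmonic oscillator and that of a free rotor, the softer the vibration the closer to the rotor, and it leaves zero-point energy and enthalpy harmonic. With that treatment the saddle point stands at a barrier in free energy (low modes after Grimme, 1 atm) above the separated molecules at ωB97M-V/def2-TZVP//B3LYP-D3(BJ)/def2-SVP in the gas phase that comes to 41.1 kcal/mol. The change of standard state brings a barrier in free energy (harmonic, 1 M) above the separated molecules at ωB97M-V/def2-TZVP//B3LYP-D3(BJ)/def2-SVP in the gas phase that comes to 39.0 kcal/mol and a barrier in free energy (low modes after Grimme, 1 M) above the separated molecules at ωB97M-V/def2-TZVP//B3LYP-D3(BJ)/def2-SVP in the gas phase that comes to 39.2 kcal/mol.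

Counted from the complex of the two partners the barrier in electronic energy at B3LYP-D3(BJ)/def2-SVP in the gas phase is 6.7 kcal/mol higher than counted from the separated molecules. Keep basis-set superposition in mind: with a double-zeta basis, partners that sit close use each other's basis functions, so the complex and the saddle point both come out a few kcal/mol too low relative to the separated molecules. The calculation has a barrier in electronic energy above the complex of the two partners at ωB97M-V/def2-TZVP//B3LYP-D3(BJ)/def2-SVP in the gas phase that comes to 31.3 kcal/mol. The same zero carries a barrier in free energy (harmonic, 1 atm) above the complex of the two partners at ωB97M-V/def2-TZVP//B3LYP-D3(BJ)/def2-SVP in the gas phase that comes to 35.6 kcal/mol, and with the low modes treated as above it carries a barrier in free energy (low modes after Grimme, 1 atm) above the complex of the two partners at ωB97M-V/def2-TZVP//B3LYP-D3(BJ)/def2-SVP in the gas phase that comes to 34.2 kcal/mol.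

The path ends with a reaction energy in electronic energy between the minima at the two ends of the path at ωB97M-V/def2-TZVP//B3LYP-D3(BJ)/def2-SVP in the gas phase that comes to -45.5 kcal/mol. The geometry method gives a reaction energy in electronic energy between the minima at the two ends of the path at B3LYP-D3(BJ)/def2-SVP in the gas phase that comes to -54.3 kcal/mol. The two sides show a reaction energy in electronic energy between the separate, relaxed molecules of the two sides at ωB97M-V/def2-TZVP//B3LYP-D3(BJ)/def2-SVP in the gas phase that comes to -49.9 kcal/mol. The blind forecast of -31.0 kcal/mol for the reaction energy in electronic energy between the separate, relaxed molecules of the two sides at ωB97M-V/def2-TZVP//B3LYP-D3(BJ)/def2-SVP in the gas phase came out 18.9 kcal/mol too high.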